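As drawn, bromine is the one substituent on the carbon end of the dipole, and two groups sit on the substituted carbon of the alkene. The dipole is bromonitrile oxide, `Br[C:7]#[N+:2][O-:5]`: C7 carries the bromine and is triply bonded to N2, which bears a formal positive charge, and N2 is joined to O5, which bears a formal negative charge. The alkene is `COC[C:6](C(=O)OC)=[CH2:1]`, an acrylate ester with a second substituent on its alpha carbon. Its C6 carries the methyl ester group and the methoxymethyl group and has no hydrogen; its other alkene carbon, C1, is an unsubstituted methylene end. The ester carbonyl carbon and the methylene carbon of the methoxymethyl group are both attached directly to C6, and the ether oxygen is one atom removed from it.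

The reaction as written is `Br[C:7]#[N+:2][O-:5].COC[C:6](C(=O)OC)=[CH2:1]>>COC[C@:6]1(C(=O)OC)[C:7](Br)=[N:2][O:5][CH2:1]1`. In it, C7-C6 forms between the carbon end of the dipole and the substituted alkene carbon, and O5-C1 forms between the oxygen end of the dipole and the methylene end. C6-C1 drops to a single bond, and C7-N2, drawn triple in the dipole, is drawn double in the product. The formal charges drawn on N2 and O5 are absent from the product, where these two atoms remain bonded to each other.

The product, `COC[C@:6]1(C(=O)OC)[C:7](Br)=[N:2][O:5][CH2:1]1`, is a dihydroisoxazole with a ring of five atoms: C7, N2, O5, C1 and C6. Bromine stays on C7, which now carries the ring double bond to N2. C1 is a ring methylene between O5 and C6. C6 is a quaternary ring carbon bonded to C7 and C1, and it keeps both the methyl ester group and the methoxymethyl group, unchanged as drawn. It is a stereocentre in the product, drawn with one configuration.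

This reaction's class has a card, which rests on 48 reactions of our own computing; each is, as drawn, a 1,3-dipolar cycloaddition of a nitrile oxide to an alkene, and has a path that joins its two ends; all of them are computed here along the path that bonds the substituted carbon of the alkene to the carbon end of the dipole, pair a nitrile oxide with a 1,1-disubstituted alkene, and vary in the group on the nitrile oxide's carbon and in the group on the acrylate carbon that bears the ester. A barrier counts from the separated molecules; all energies are electronic, at ωB97M-V/def2-TZVP//B3LYP-D3(BJ)/def2-SVP in the gas phase. On the card the middle eight tenths of the barriers run from 9.2 kcal/mol to 14.7 kcal/mol, around a median of 11.9 kcal/mol. The card's test on itself: each member is left out in turn and given the median of the others; the mean absolute error is 1.8 kcal/mol, and 58% of the estimates lie within two kcal/mol. Left out in its turn, this reaction is given 11.9 kcal/mol. The barrier from the calculation itself is 9.0 kcal/mol. That lies under the lower end of the span of the card's middle eight tenths. The estimate is 2.9 kcal/mol too high; this miss is larger than the card's mean error, 1.8 kcal/mol. At the saddle point, for C7-C6 the card's middle eight tenths run from 2.20 Å to 2.29 Å, the card's estimate is 2.24 Å, the calculated length 2.31 Å; for O5-C1 the card's middle eight tenths run from 2.11 Å to 2.25 Å, the card's estimate is 2.20 Å, the calculated length 2.24 Å. Judged by how far the bond changes have come, the transition state is early.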